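A: The forecaster saw no energy, no length and no bond order of the calculation. It had the drawn structures, the list of changing bonds, the level and the medium. The reaction as drawn is `CN1C[CH:8](C)[CH:9]1[NH:7][CH:6]=O>>[H]/[N:7]=[CH:9]\N(C)C[CH:8](C)[CH:6]=O`.

B: What does the drawing hold?

A: A four-membered ring made of the nitrogen with its methyl group, a methylene carbon, C8 and C9. C8 bears a methyl group. C9 bears N7, and N7 bears the formyl group, whose carbon is C6. In the product the ring is open: C8-C6 forms, C8-C9 breaks, C6-N7 breaks and C9-N7 rises to a double bond.

B: How did the forecaster read that?

A: It reasoned that C6 would shift from N7 onto C8 in one concerted move through a four-membered cyclic transition structure. The forecaster argued that the orbital phases of such a shift would match poorly, and it concluded that the transition state would be poorly stabilised.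

B: Anything in the groups to change that?

A: The forecaster thought that N7 would donate into the formyl carbon, and it expected this to make C6-N7 harder to break. The methyl group on C8 and the ring nitrogen at C9 should give some help as the ring bond opens. The forecaster judged that this help would be too small to bring the barrier near those of ionic ring openings.

B: And the look of the saddle point?

A: The forecaster expected a central transition state, with C6 roughly midway between its two sites. It expected C8-C6 and C8-C9 to be stretched to about the same length.

B: Then the calculation. How high does the path go?

A: Energies come next: the level is ωB97M-V/def2-TZVP//B3LYP-D3(BJ)/def2-SVP in the gas phase and the energies are given in electronic energy, unless something else is named; a barrier is counted from the minimum at the reactant end of the path. Between the ends the calculation has a reaction energy in electronic energy between the minima at the two ends of the path at ωB97M-V/def2-TZVP//B3LYP-D3(BJ)/def2-SVP in the gas phase that comes to 2.3 kcal/mol. The climb comes out as a barrier in electronic energy above the minimum at the reactant end of the path at ωB97M-V/def2-TZVP//B3LYP-D3(BJ)/def2-SVP in the gas phase that comes to 83.1 kcal/mol. The blind forecast of 52.0 kcal/mol for the barrier in electronic energy above the minimum at the reactant end of the path at ωB97M-V/def2-TZVP//B3LYP-D3(BJ)/def2-SVP in the gas phase was 31.1 kcal/mol too low.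

B: Now the new bond at the saddle point.

A: The computed values are a C8-C6 distance of 1.52 Å at the product end of the path and a C8-C6 distance of 2.24 Å at the transition state. The forecast of 2.15 Å for C8-C6 was 0.09 Å too short, which counts as a hit.

B: The ring bond?

A: In the optimised structures it has a C8-C9 distance of 1.56 Å at the reactant end of the path and a C8-C9 distance of 2.28 Å at the transition state. The forecast of 2.10 Å for C8-C9 was 0.18 Å too short. C8-C6 at the transition state, 2.24 Å, is shorter than C8-C9, 2.28 Å.

B: What about the link between the formyl carbon and its nitrogen?

A: That one shows a C6-N7 distance of 1.37 Å at the reactant end of the path and a C6-N7 distance of 1.65 Å at the transition state.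

B: And the bond orders at that point?

A: The bond orders are of Wiberg's kind, in the IAO basis and the charges are IAO charges, at B3LYP-D3(BJ)/def2-SVP. The two carbon-carbon bonds stand at a bond order of 0.39 for C8-C6 at the transition state and a bond order of 0.20 for C8-C9. The two bonds to the nitrogen stand at a bond order of 0.67 for C6-N7 and a bond order of 1.25 for C9-N7. By both distance and bond order, C6 lies to the N7 side of the roughly midway position that the forecaster expected.

B: Where does the charge go?

A: One ring carbon has C8 with a charge of -0.10 e at the reactant end of the path and C8 with a charge of -0.28 e at the transition state. The other has C9 with a charge of 0.09 e at the reactant end of the path and C9 with a charge of 0.21 e at the transition state. On the formyl side stands N7 with a charge of -0.34 e at the reactant end of the path and N7 with a charge of -0.43 e at the transition state.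

B: How far has each bond come?

A: C8-C6 has covered 39% of the way to its product bond order, and C6-N7 has covered 45% of the way to its product bond order. C8-C9 has covered 80% of the way to its product bond order. Put side by side, at the transition state, C8-C9 is further along than C8-C6. Along the whole route, the path runs in one stage, with a synchronicity of 0.77 at the transition state. The three forming and breaking bonds have made 55% of their change in bond order on average at the transition state. The blind forecast that the transition state would be central holds: this is a central transition state.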